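`C[N:2](C)[CH:5]1[CH2:1][CH2:4][N:6]([C:3](CSc2c(O)nc3ccc(C(F)(F)F)cc3c2-c2cc(Cl)ccc2O)=[O:9])[CH2:7][CH2:8]1`

A: The part that moves is the saturated ring C8-C7-N6-C4-C1-C5 of this molecule: `C[N:2](C)[CH:5]1[CH2:1][CH2:4][N:6]([C:3](CSc2c(O)nc3ccc(C(F)(F)F)cc3c2-c2cc(Cl)ccc2O)=[O:9])[CH2:7][CH2:8]1`

B: No bond forms or breaks: this is a piperidine ring leaving its chair. It carries a dimethylamino group at C5, and N6 bears the acyl carbon C3, from which a sulfur-linked arm runs to a fused aromatic system with a chlorophenol ring attached.

A: The structures and energies were computed with OrbMol v2 (a neural network potential). Where does the ring go?

B: The two minima are a chair and a twist-boat. N2 on C5 is equatorial in the starting chair.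

A: The forecaster began at the amide nitrogen N6, whose lone pair was shared with the carbonyl of C3 and O9, and judged that this flattened one end of the chair and spared some torsional cost in twisting. That partial double bond was taken to stay intact, with C3, O9, C4 and C7 remaining in one plane throughout. The barrier was therefore placed a little below that of a plain all-carbon ring, with the peak reached mainly by eclipsing around C1-C5 and C5-C8. The dimethylamino group was thought able to stay pseudo-equatorial, adding little beyond some gauche contact near the peak. The long sulfur-linked arm beyond the carbonyl was treated as a spectator, and a chance contact between the phenol hydrogen and N2 was left uncounted. The twist-boat was pictured as a shallow minimum above the chair, penalised somewhat less than in a carbocycle.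

B: And the calculation? The zero is the starting minimum, in gas-phase electronic energy.

A: The ring makes a climb of 5.9 kcal/mol to the saddle point. The path was traced from one initial conformer. For the barrier the forecast stood at 9.5 kcal/mol, 3.6 kcal/mol too high.

B: The step ends 2.6 kcal/mol above its start. For end minus start the guess came to 4.5 kcal/mol, 1.9 kcal/mol too high. The twist-boat holds a barrier of 3.3 kcal/mol for the way back.

A: What does the ring look like at the top?

B: At the saddle point the total pucker of the ring comes to 0.59 Å; it is 0.57 Å in the chair and 0.75 Å in the twist-boat.

A: And the amide end?

B: The angle sum at N6 moves from about 360° through 360° at the transition state to about 360°. The tilt about N6-C3, counted from flat, is about 5° in the transition structure.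

A: And the reference for those energies?

B: The potential was trained to match ωB97M-V in def2-TZVPD.

A: And the other chair?

B: The step stops before the inverted chair, which was not computed.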